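Amino groups, a methylene end and two methyl groups sit on the reacting atoms of `C=[C:1](N[C:7](N)=[C:5](C)C)[NH2:4]>>C=[C:1]1N[C:7]1(N)[C:5](C)(C)[NH2:4]`. In this step a carbon-carbon bond forms, a carbon-nitrogen bond forms, a carbon-nitrogen bond breaks and a carbon-carbon double bond becomes a single bond; the steps of its class, steps that start from one molecule, taken from two public data sets and computed anew, all share this pattern of bonds between the same elements. For the class it counts which bonds change and which of them share an atom, nothing else in the molecule; no member has more than 10 non-hydrogen atoms.

What is the reactant? It is an acyclic molecule with two carbon-carbon double bonds, and a bridging nitrogen bearing one hydrogen links C1 to C7. C1 carries the methylene end through a double bond and also carries the amino group N4. C7 carries a second amino group and stands in a double bond to C5. C5 carries the two methyl groups.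

Which bonds change between these atoms? C1 and C7, so far linked only through the bridging nitrogen, become directly bonded: C7-C1 forms. N4 changes its carbon partner: C1-N4 breaks and C5-N4 forms. C7-C5 drops to a single bond. At the saddle point the reacting atoms C1, N4, C5 and C7 form a ring of four atoms.

What is new in the product, `C=[C:1]1N[C:7]1(N)[C:5](C)(C)[NH2:4]`? It holds a three-membered ring made of C1, C7 and the bridging nitrogen, with the methylene end on C1 outside the ring. C7, now saturated, bears its amino group and C5. C5, also saturated, now bears N4 as an amino group beside the two methyl groups.

Barriers from the minimum at the reactant end of the path, in electronic energy, in the gas phase, on geometries optimised at B3LYP-D3(BJ)/def2-SVP. -0.6 kcal/mol: by so much this step's barrier moves from B3LYP/def2-SVP, 90.2 kcal/mol, to B3LYP-D3(BJ)/def2-SVP, 89.6 kcal/mol. Its class, 182 steps computed alike, has a median of -0.7 kcal/mol for that change, with eight of ten from -1.8 kcal/mol to +0.2 kcal/mol: this step lies inside that span. The class's median move, -0.7 kcal/mol, is smaller than the allowance, so it is the allowance that counts; for a next step of this class computed alike, add the class's median to its barrier at B3LYP/def2-SVP and allow 1.1 kcal/mol either way for the barrier at B3LYP-D3(BJ)/def2-SVP: eight of ten or more of the counted steps lay inside. Taken as it is, this step's barrier at B3LYP/def2-SVP misses the one at B3LYP-D3(BJ)/def2-SVP by 0.6 kcal/mol; the class's median added gives a sum of 89.5 kcal/mol, 0.1 kcal/mol away: within the allowance. This step is one of the 182 steps counted.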